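`CC[C:6]#[N+:1][N-:4]C.C[C:7]#[C:8]C(F)F`

Two bonds have to be made, C6-C7 and N4-C8, and the drawing marks no bond as broken: `CC[C:6]#[N+:1][N-:4]C.C[C:7]#[C:8]C(F)F>>CC[c:6]1[n:1][n:4](C)[c:8](C(F)F)[c:7]1C`. As drawn, from left to right, this step is a 1,3-dipolar cycloaddition of a nitrile imine to an alkyne.

Trust nothing yet beyond the atoms themselves, and check those one by one. In `CC[C:6]#[N+:1][N-:4]C`, C6 carries the ethyl group and is joined by a triple bond to N1, which bears the formal positive charge. N4, bonded to N1, bears the formal negative charge and the methyl group. So the two atoms that take on new bonds here, C6 and N4, stand on either side of N1. In `C[C:7]#[C:8]C(F)F`, C7 carries a methyl group, C8 carries the difluoromethyl group, and C7-C8 is drawn as a triple bond. These two atoms are direct neighbours.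

Now the right side, `CC[c:6]1[n:1][n:4](C)[c:8](C(F)F)[c:7]1C`: a ring of five atoms, running from C6 to N1, to N4, to C8, to C7 and back to C6. Three of its atoms, C6, N1 and N4, come from the nitrile imine, and two, C7 and C8, come from the alkyne. The ethyl group stays on C6, the methyl group stays on N4, and the difluoromethyl group stays on C8, so C8 is drawn next to N4, and the methyl-bearing C7 next to C6. N1 carries no substituent at all. That much is drawing, and a drawing carries neither energy nor distance.

Any number needs its terms fixed: unless the sentence names something else, read every energy as electronic energy at B3LYP-D3(BJ)/def2-SVP in the gas phase and every barrier as measured from the complex of the two partners; bond orders are Wiberg bond orders in the IAO basis.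

Where on the path does the transition state lie? The transition state comes at 21% of the stretch of the path in which the bonds change.

How high does it stand above the two partners? The calculation gives a barrier that comes to 8.9 kcal/mol in electronic energy above the complex of the two partners at B3LYP-D3(BJ)/def2-SVP in the gas phase. Right beside it stands a barrier that comes to 10.6 kcal/mol in electronic energy above the complex of the two partners at ωB97M-V/def2-TZVP//B3LYP-D3(BJ)/def2-SVP in the gas phase.

How far have the two forming bonds come at that saddle point? The two forming bonds have made 15% of their change in bond order at the transition state, on average: by that measure (under 40% early, over 60% late) it is early; where it lies on the way, in per cent of the stretch, is another measure.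

And what actually separates C6 from C7, and N4 from C8, close to the top? The point at 24% of the stretch of the path in which the bonds change has an electronic energy at B3LYP-D3(BJ)/def2-SVP in the gas phase of 8.8 kcal/mol above the complex of the two partners, with 2.30 Å for C6-C7 (bond order 0.25), 2.39 Å for N4-C8 (0.20).

Keep checking the same two pairs of atoms, C6 with C7 and N4 with C8. What do they show at the close of the stretch? The point at 99% of that stretch has an energy of -78.9 kcal/mol, with 1.45 Å for C6-C7 (bond order 1.24), 1.44 Å for N4-C8 (1.16).

The point at 99% of that stretch is not the path's end: its energy stands 24.2 kcal/mol above the minimum at the product end of the path. Last comes a -103.1 kcal/mol reaction energy in electronic energy between the minima at the two ends of the path at B3LYP-D3(BJ)/def2-SVP in the gas phase.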